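The bond to make and the bonds to break stand in `COC[C@@H:4](C)[CH2:5][O:3][CH:7]=[O:8]>>COC[C:4](C)=[CH2:5].[O:3]=[CH:7][OH:8]`: H4-O8 is new, H4-C4 and C5-O3 are gone.

As drawn, from left to right, this step is an ester pyrolysis (syn elimination of an acid from a carboxylic or carbonic ester).

What is each molecule? On the left stands `COC[C@@H:4](C)[CH2:5][O:3][CH:7]=[O:8]`, a formate ester: O3 links C5 to the formyl carbon C7, and C7 carries O8 as its carbonyl oxygen and one hydrogen. On the right stand two molecules, the alkene `C=C(C)COC` and formic acid `O=CO`.

What becomes of the atoms between the changing bonds? H4 passes from C4 to O8, and O8 is the hydroxyl oxygen of the acid. C4-C5 rises to a double bond. O3-C7 rises to a double bond, and C7-O8 drops to a single bond.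

What sits at the two carbons of the new double bond? C4 bears a methyl group and a methoxymethyl group beside H4, and it is a stereocentre in the ester; in the alkene that stereocentre is gone. C5 is a methylene carbon with two hydrogens.

Reaction energies are differences between the separate, relaxed molecules of the two sides; the comparison is of electronic energies in the gas phase; one set of geometries, optimised at B3LYP-D3(BJ)/def2-SVP, serves both levels.

At B3LYP-D3(BJ)/def2-SVP this step's reaction energy is 19.9 kcal/mol; at ωB97M-V/def2-TZVP it is 16.3 kcal/mol: a shift of -3.6 kcal/mol.

In this class, with 220 steps counted, the shift has a median of -2.0 kcal/mol, eight of ten from -3.3 kcal/mol to -0.9 kcal/mol; among those counted, this step lies under that span.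

For a further step of this class, the reaction energy at ωB97M-V/def2-TZVP is estimated as the one at B3LYP-D3(BJ)/def2-SVP less 2.0 kcal/mol; the margin is 1.3 kcal/mol (how far the span above reaches from its median); such a margin covers the move from one level to the other and says nothing of the error left at the second.

Applied to this step, the rule turns 19.9 kcal/mol into 17.9 kcal/mol (less 2.0 kcal/mol), where ωB97M-V/def2-TZVP gives 16.3 kcal/mol, 1.6 kcal/mol away, outside the margin.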